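Let us put the step on the board: `CC/[CH:1]=[N+:2](/C)[CH2-:3].c1cc([C:4]#[CH:9])ccn1>>CC[C@H:1]1[N:2](C)[CH2:3][CH:9]=[C:4]1c1ccncc1`.

We start on the left with the three-atom chain C1, N2, C3. C1 carries an ethyl group and one hydrogen, and a double bond joins it to N2. N2 carries a methyl group and the formal positive charge. C3 is a methylene end with the formal negative charge, and a single bond joins it to N2. The two carbon ends of this chain are plainly different: one has the ethyl group, the other has two hydrogens.

Now the second partner. C4 carries the pyridine ring, C9 carries one hydrogen, and a triple bond joins the two. These two ends are different as well.

The step drawn here, read from left to right, is a 1,3-dipolar cycloaddition of an azomethine ylide to an alkyne.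

Reading the right-hand side, C1-C4 forms and C3-C9 forms, and that gives a ring of five atoms: C1, N2, C3, C9, C4. The ethyl group stays on C1, the methyl group on N2 and the pyridine ring on C4. C9 keeps its hydrogen and C3 keeps both of its hydrogens. C1-N2 drops to a single bond. C4-C9 is a double bond on the right-hand side, and N2 and C3 carry no formal charge there. The ethyl-bearing end has met the ring-bearing end, and the methylene end has met C9.

We need two conventions for what comes next. Unless something else is named, barriers are counted from the complex of the two partners and given in electronic energy, in the gas phase, at B3LYP-D3(BJ)/def2-SVP. The bond orders are of Wiberg's kind, in the IAO basis.

Now we walk from the reactant end toward the product end. Where does the transition state lie? The transition state comes at 14% of the stretch of the path in which the bonds change. Judged by how far the bond changes have come at the transition state, 14% on average (under 40% early, over 60% late), the transition state is early; the per cent of the stretch says where it lies on the way, which is another measure. And how high does it stand? The calculation finds a barrier that comes to 1.5 kcal/mol above the complex of the two partners, in electronic energy at B3LYP-D3(BJ)/def2-SVP in the gas phase. Beside it stands a barrier that comes to 3.2 kcal/mol above the complex of the two partners, in electronic energy at ωB97M-V/def2-TZVP//B3LYP-D3(BJ)/def2-SVP in the gas phase.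

The path has a single stage.

Do the two new bonds change together or one after the other? Along the path C3-C9 changes before C1-C4. In the computed path, C3-C9 is half changed at 34% of the stretch of the path in which the bonds change, and C1-C4 is half changed at 61% of that stretch.

Two pairs of atoms carry the story from here: C3 with C9, and C1 with C4. On the second pair stand the ethyl group and the pyridine ring. We read both distances at one point of the path: the point at 49% of the stretch of the path in which the bonds change has an electronic energy at B3LYP-D3(BJ)/def2-SVP in the gas phase of 13.8 kcal/mol below the complex of the two partners, with 2.42 Å for C1-C4 (bond order 0.38), 1.78 Å for C3-C9 (0.79).

Then we stay with C1 and C4, and with C3 and C9, at another point: the point at 98% of that stretch has an energy of -60.3 kcal/mol, with 1.58 Å for C1-C4 (bond order 0.93), 1.54 Å for C3-C9 (1.00).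

The point at 98% of that stretch is not the path's end: its energy stands 16.9 kcal/mol above the minimum at the product end of the path. The calculation gives a -77.2 kcal/mol reaction energy between the minima at the two ends of the path, in electronic energy at B3LYP-D3(BJ)/def2-SVP in the gas phase.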